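`Br[c:3]1o[cH:1][cH:4][cH:2]1.COC(=O)[C:8](Cl)=[CH2:5]`

Before any number is quoted for this step, it is worth asking what the number refers to. Begin with the ring in which the bonds change: the six atoms C3, C2, C4, C1, C8 and C5. Four of them come from the bromofuran `Br[c:3]1[cH:2][cH:4][cH:1]o1`, where C3 bears the bromine and C1 stands on the other side of the ring oxygen. The other two come from the chloroacrylate `[CH2:5]=[C:8](Cl)C(=O)OC`, where C8 bears the chlorine and the ester group and C5 is the methylene end. As drawn, C3-C5 forms and C1-C8 forms. C3-C2 drops to a single bond, C4-C1 drops to a single bond and C5-C8 drops to a single bond, while C2-C4 rises to a double bond. The product is the oxygen-bridged bicycle `COC(=O)[C@@]1(Cl)C[C@@]2(Br)C=C[C@@H]1O2`, reached through an endo transition state.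

How high is the saddle point, and above what? A height means nothing until its convention is fixed. For what comes next, the level is ωB97M-V/def2-TZVP//B3LYP-D3(BJ)/def2-SVP in the gas phase and the energies are given in electronic energy, unless something else is named; a barrier is counted from the separated molecules. With that settled, the calculation finds a barrier in electronic energy above the separated molecules at ωB97M-V/def2-TZVP//B3LYP-D3(BJ)/def2-SVP in the gas phase that comes to 18.1 kcal/mol.

Is that the only place to start counting? The same saddle point also shows a barrier in electronic energy above the complex of the two partners at ωB97M-V/def2-TZVP//B3LYP-D3(BJ)/def2-SVP in the gas phase that comes to 23.7 kcal/mol.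

How far apart do the two zeros lie at the level that supplied the geometries? There, counted from the complex of the two partners the barrier in electronic energy at B3LYP-D3(BJ)/def2-SVP in the gas phase is 7.7 kcal/mol higher than counted from the separated molecules. One caution: in a basis of this size each partner borrows the other's basis functions once the two are close, which lowers the complex and the transition state by a few kcal/mol against the separated molecules (basis-set superposition).

What remains to be asked is how the height depends on the level when nothing in the geometries is touched. Side by side, keeping the structures of the saddle point and of the minima on both sides as B3LYP-D3(BJ)/def2-SVP gave them, the barrier in electronic energy above the separated molecules in the gas phase is 14.0 kcal/mol at B3LYP-D3(BJ)/def2-SVP, 13.0 kcal/mol at B3LYP-D3(BJ)/6-31G(d), 11.0 kcal/mol at PBE0-D3(BJ)/def2-SVP, 17.6 kcal/mol at ωB97X-D/def2-SVP and 18.1 kcal/mol at ωB97M-V/def2-TZVP. What does each change amount to against the geometry's own level? For the other basis, in electronic energy in the gas phase, the change from B3LYP-D3(BJ)/def2-SVP to B3LYP-D3(BJ)/6-31G(d)//B3LYP-D3(BJ)/def2-SVP moves the barrier, counted from the separated molecules, by 1.0 kcal/mol, which counts as about the same. For the second functional, in electronic energy in the gas phase, the change from B3LYP-D3(BJ)/def2-SVP to PBE0-D3(BJ)/def2-SVP//B3LYP-D3(BJ)/def2-SVP lowers the barrier, counted from the separated molecules, by 3.1 kcal/mol. For the third, in electronic energy in the gas phase, the change from B3LYP-D3(BJ)/def2-SVP to ωB97X-D/def2-SVP//B3LYP-D3(BJ)/def2-SVP raises the barrier, counted from the separated molecules, by 3.6 kcal/mol.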